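Look with me at the groups on the reacting atoms in `CCC/[C:7](C)=[S+:8]/[O-:2].C[C:5]#[C:3]C(F)F>>CCC[C@@:7]1(C)[S:8][O:2][C:5](C)=[C:3]1C(F)F`. On the left, C7 carries a propyl group and a methyl group, and it is doubly bonded to S8, which bears O2. S8 has the formal positive charge and O2 the formal negative one. On the alkyne, C3 carries the difluoromethyl group and C5 a methyl group. What must change? C7-C3 forms and O2-C5 forms, so a ring of five atoms closes: C7, S8, O2, C5 and C3. C7-S8 drops to a single bond, and C3-C5 drops to a double bond.

The step drawn here, read from left to right, is a 1,3-dipolar cycloaddition of a sulfine (a thiocarbonyl oxide) to an alkyne.

What should you anticipate from the structures alone? You would expect the linear triple bond to cost energy as it bends. The forecaster reasoned that C7 would resist becoming a quaternary carbon. It thought the difluoromethyl group would activate the alkyne only mildly. The forecaster judged that these three points would fix the height of the barrier.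

And the energy of the whole step? The forecaster reasoned that the weak carbon-sulfur pi bond and one alkyne pi bond would give way to two strong sigma bonds. It argued that the charge separation of the dipole would vanish as well. The forecaster expected a weak sulfur-oxygen single bond in the ring to pay some of this back. It concluded that the step would still be clearly exothermic.

How high is the climb? Unless something else is named, an energy here is an electronic energy at ωB97M-V/def2-TZVP on geometries from B3LYP-D3(BJ)/def2-SVP in the gas phase, and a barrier is counted from the complex of the two partners. The calculation gives a 28.2 kcal/mol barrier in electronic energy above the complex of the two partners at ωB97M-V/def2-TZVP//B3LYP-D3(BJ)/def2-SVP in the gas phase. The blind forecast of 24.0 kcal/mol for the barrier in electronic energy above the complex of the two partners at ωB97M-V/def2-TZVP//B3LYP-D3(BJ)/def2-SVP in the gas phase lies 4.2 kcal/mol under the calculated value.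

What happens if you keep the geometries and change only the level? With the saddle point and the minima on both sides kept as optimised at B3LYP-D3(BJ)/def2-SVP, the barrier in electronic energy above the complex of the two partners in the gas phase comes to 21.5 kcal/mol at B3LYP-D3(BJ)/def2-SVP, 20.8 kcal/mol at B3LYP-D3(BJ)/6-31G(d), 26.6 kcal/mol at ωB97X-D/6-311+G(d,p), 31.1 kcal/mol at ωB97X-D/def2-TZVP and 28.2 kcal/mol at ωB97M-V/def2-TZVP. Now measure each of these against the level of the geometry itself. Going from B3LYP-D3(BJ)/def2-SVP to B3LYP-D3(BJ)/6-31G(d)//B3LYP-D3(BJ)/def2-SVP, in electronic energy in the gas phase, moves the barrier, counted from the complex of the two partners, by 0.7 kcal/mol, which counts as about the same. Then going from B3LYP-D3(BJ)/def2-SVP to ωB97X-D/6-311+G(d,p)//B3LYP-D3(BJ)/def2-SVP, in electronic energy in the gas phase, raises the barrier, counted from the complex of the two partners, by 5.1 kcal/mol. And going from B3LYP-D3(BJ)/def2-SVP to ωB97X-D/def2-TZVP//B3LYP-D3(BJ)/def2-SVP, in electronic energy in the gas phase, raises the barrier, counted from the complex of the two partners, by 9.5 kcal/mol.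

What about a surrounding medium, you may ask? Going from the gas phase to a conductor-like polarizable continuum model of acetonitrile at B3LYP-D3(BJ)/def2-SVP, in electronic energy, raises the barrier, counted from the complex of the two partners, by 1.2 kcal/mol. Then going from the gas phase to a conductor-like polarizable continuum model of toluene at B3LYP-D3(BJ)/def2-SVP, in electronic energy, moves the barrier, counted from the complex of the two partners, by 0.6 kcal/mol, which counts as about the same. And going from the gas phase to the SMD (solvation model based on density) continuum model of toluene at B3LYP-D3(BJ)/def2-SVP, in electronic energy, moves the barrier, counted from the complex of the two partners, by 0.6 kcal/mol, which counts as about the same.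

Where does the step lead? The step shows a -51.0 kcal/mol reaction energy in electronic energy between the minima at the two ends of the path at B3LYP-D3(BJ)/def2-SVP in the gas phase. It also shows a -43.5 kcal/mol reaction energy in electronic energy between the minima at the two ends of the path at ωB97M-V/def2-TZVP//B3LYP-D3(BJ)/def2-SVP in the gas phase. The blind forecast of -36.0 kcal/mol for the reaction energy in electronic energy between the minima at the two ends of the path at ωB97M-V/def2-TZVP//B3LYP-D3(BJ)/def2-SVP in the gas phase lies 7.5 kcal/mol over the calculated value.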